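The groups at the reacting atoms can be read off the structures as drawn: `CC(C)C/[CH:1]=[CH:3]/[CH2:2][SiH:9](C)C>>CC(C)C[C@H:1]([CH:3]=[CH2:2])[SiH:9](C)C`. As drawn, from left to right, this step is a 1,3-silyl shift of an allylsilane.

Both sides are open chains built from the same atoms. What sits on the carbons of the allyl unit in the reactant? C1 and C3 are joined by a double bond, drawn trans, and each of them carries one hydrogen. C1 also bears the isobutyl group, a methylene linked to a carbon with two methyl groups. C3 is bonded to C2, a methylene carbon, and C2 is the carbon that holds the silicon.

What sits on the silicon? Si9 carries one hydrogen and two methyl groups, and its fourth bond is to C2. These three substituents are the same on both sides of the arrow, and the isobutyl group remains on C1.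

Which bonds change? One bond to silicon breaks and one forms: Si9-C2 breaks and Si9-C1 forms. The silicon is therefore bonded at the other end of the three-carbon chain C1, C3, C2. In the same step, C2-C3 rises to a double bond and C3-C1 drops to a single bond.

What is new in the product? `[CH2:2]=[CH:3][C@@H:1](CC(C)C)[SiH:9](C)C` has the new Si9-C1 bond and a terminal vinyl group made of C3 and C2. C1 now bears a hydrogen, the isobutyl group, the dimethylsilyl group and C3. These are four different groups, so C1 is a stereocentre, drawn as one configuration. C2 now bears two hydrogens and C3 one.

In this class one molecule passes through the saddle point; level, geometries and harmonic frequencies: B3LYP-D3(BJ)/def2-SVP, gas phase; both barriers count from the reactant at its lowest located minimum. Vibrations keep half a quantum each even at absolute zero: the zero-point energy; its change on the way to the saddle point goes into the barrier. This reaction's barrier: 51.3 kcal/mol in electronic energy, 50.2 kcal/mol with zero-point energy; the correction is -1.1 kcal/mol. 145 reactions of the class are counted: their median correction is -1.1 kcal/mol, and four of five run from -1.3 kcal/mol to -0.9 kcal/mol. Taking 1.1 kcal/mol off the electronic barrier of each of these reactions gave the one with zero-point energy to within 0.2 kcal/mol in at least four cases in five: the margin to keep. For this reaction the median correction gives 50.2 kcal/mol, the computed barrier 50.2 kcal/mol: a gap of 0.0 kcal/mol, inside the margin.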